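Question: for the step `C[C:5]1=[CH:3][CH2:6][C:11](Cc2ccccc2)=[CH:8][CH2:4]1>>C[c:5]1[cH:3][cH:6][c:11](Cc2ccccc2)[cH:8][cH:4]1.[H][H]`, how high is the barrier, and how far does that number differ from one level of theory to another?

Answer: the reactant as drawn is a ring of six carbons that holds two ring methylene carbons, C6 and C4. C6 stands next to C11, which bears the benzyl group, and next to C3, which bears one hydrogen. C4 stands next to C5, which bears the methyl group, and next to C8, which bears one hydrogen. The two reacting hydrogens are H6 on C6 and H4 on C4, and neither the methyl group nor the benzyl group stands on a carbon that gives up a hydrogen. The bonds H6-C6 and C4-H4 break, and H6-H4 forms. The methyl and benzyl groups stay on the ring in the product.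

As drawn, from left to right, this step is a loss of dihydrogen from a cyclohexa-1,4-diene to an arene.

The saddle point and the minima on both sides were optimised at B3LYP-D3(BJ)/def2-SVP, and every other level here is a single point on those geometries. Three questions are open. What does each other level do to the barrier? What does the barrier come to at each level? What reaction energy belongs to each level?

The level is B3LYP-D3(BJ)/def2-SVP in the gas phase and the energies are given in electronic energy, unless something else is named; a barrier is counted from the reactant at its lowest located minimum.

Start with the shifts, and with the two levels that share one basis set. Set against B3LYP-D3(BJ)/def2-SVP, B3LYP/6-31G(d)//B3LYP-D3(BJ)/def2-SVP raises the barrier, counted from the reactant at its lowest located minimum, by 5.3 kcal/mol, both in electronic energy in the gas phase. For the second of this pair, set against B3LYP-D3(BJ)/def2-SVP, B3LYP-D3(BJ)/6-31G(d)//B3LYP-D3(BJ)/def2-SVP raises the barrier, counted from the reactant at its lowest located minimum, by 2.7 kcal/mol, both in electronic energy in the gas phase. Then comes the level that keeps the name of the geometry's own functional on another basis set: set against B3LYP-D3(BJ)/def2-SVP, B3LYP-D3(BJ)/def2-TZVP//B3LYP-D3(BJ)/def2-SVP moves the barrier, counted from the reactant at its lowest located minimum, by 0.4 kcal/mol, which counts as about the same, both in electronic energy in the gas phase. Two levels with other functional names remain. For the one, set against B3LYP-D3(BJ)/def2-SVP, PBE0-D3(BJ)/def2-TZVP//B3LYP-D3(BJ)/def2-SVP moves the barrier, counted from the reactant at its lowest located minimum, by 0.0 kcal/mol, which counts as about the same, both in electronic energy in the gas phase. For the other, set against B3LYP-D3(BJ)/def2-SVP, M06-2X/6-311+G(d,p)//B3LYP-D3(BJ)/def2-SVP raises the barrier, counted from the reactant at its lowest located minimum, by 4.4 kcal/mol, both in electronic energy in the gas phase.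

Now the barriers themselves, in the same order of levels, with the geometry's own level at the head. The step meets a 47.2 kcal/mol barrier in electronic energy above the reactant at its lowest located minimum at B3LYP-D3(BJ)/def2-SVP in the gas phase. The first single point gives a 52.5 kcal/mol barrier in electronic energy above the reactant at its lowest located minimum at B3LYP/6-31G(d)//B3LYP-D3(BJ)/def2-SVP in the gas phase. Its partner on the same basis set gives a 49.9 kcal/mol barrier in electronic energy above the reactant at its lowest located minimum at B3LYP-D3(BJ)/6-31G(d)//B3LYP-D3(BJ)/def2-SVP in the gas phase. The change of basis set brings a 47.7 kcal/mol barrier in electronic energy above the reactant at its lowest located minimum at B3LYP-D3(BJ)/def2-TZVP//B3LYP-D3(BJ)/def2-SVP in the gas phase. Next stands a 47.2 kcal/mol barrier in electronic energy above the reactant at its lowest located minimum at PBE0-D3(BJ)/def2-TZVP//B3LYP-D3(BJ)/def2-SVP in the gas phase. The series closes with a 51.6 kcal/mol barrier in electronic energy above the reactant at its lowest located minimum at M06-2X/6-311+G(d,p)//B3LYP-D3(BJ)/def2-SVP in the gas phase.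

Now the two sides of the step, the diene on the left and the arene with dihydrogen on the right. The geometry's own level has a reaction energy in electronic energy between the separate, relaxed molecules of the two sides at B3LYP-D3(BJ)/def2-SVP in the gas phase that comes to 1.2 kcal/mol. The pair on the shared basis set has a reaction energy in electronic energy between the separate, relaxed molecules of the two sides at B3LYP/6-31G(d)//B3LYP-D3(BJ)/def2-SVP in the gas phase that comes to -0.6 kcal/mol, and then a reaction energy in electronic energy between the separate, relaxed molecules of the two sides at B3LYP-D3(BJ)/6-31G(d)//B3LYP-D3(BJ)/def2-SVP in the gas phase that comes to 0.9 kcal/mol. The next single point has a reaction energy in electronic energy between the separate, relaxed molecules of the two sides at B3LYP-D3(BJ)/def2-TZVP//B3LYP-D3(BJ)/def2-SVP in the gas phase that comes to -0.8 kcal/mol. The two remaining levels have a reaction energy in electronic energy between the separate, relaxed molecules of the two sides at PBE0-D3(BJ)/def2-TZVP//B3LYP-D3(BJ)/def2-SVP in the gas phase that comes to 4.1 kcal/mol, and then a reaction energy in electronic energy between the separate, relaxed molecules of the two sides at M06-2X/6-311+G(d,p)//B3LYP-D3(BJ)/def2-SVP in the gas phase that comes to 3.1 kcal/mol.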